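`c1ccc([S:3][O:4][CH2:6][C:9]#[C:1]C2CCC2)cc1`

C1-S3 forms and C6-O4 breaks in the labelled reaction `c1ccc([S:3][O:4][CH2:6][C:9]#[C:1]C2CCC2)cc1>>c1ccc([S@@:3]([C:1](C2CCC2)=[C:9]=[CH2:6])=[O:4])cc1`. As drawn, from left to right, this step is a [2,3]-sigmatropic rearrangement of a propargylic sulfenate to an allenyl sulfoxide. The two molecules are isomers, and both are drawn without formal charges. The reactant is built on an unbranched chain of five atoms: S3, O4, C6, C9 and C1. S3 is a divalent sulfur, singly bonded to a phenyl ring and to O4. O4 links S3 to C6, a methylene carbon with two hydrogens. C9 and C1 are the two carbons of the triple bond: C9 bears no hydrogen and is bonded to C6, while C1 bears a cyclobutyl ring of four carbons. In the product, S3 has three bonded partners: the phenyl ring, O4 and C1. This sulfur is drawn as a stereocentre with one specified configuration. C1-S3 is the new bond, and it joins the two ends of the reactant's chain. C6-O4 is gone, which leaves C6 as a terminal methylene group. O4-S3 rises to a double bond, and O4 is now a terminal oxygen on the sulfoxide sulfur. C9-C6 also rises to a double bond. C1-C9, triple in the reactant, is drawn double in the product. C9 is now the central carbon of the allene unit, doubly bonded to both neighbours. C1, at the substituted end of that unit, carries the cyclobutyl ring and the sulfur. The energies are electronic, in the gas phase; both levels are run on one set of geometries, from B3LYP-D3(BJ)/def2-SVP; by reaction energy is meant the difference between the reactant and the product, each at its lowest located minimum. This step's reaction energy reads 7.6 kcal/mol at B3LYP-D3(BJ)/def2-SVP and -1.0 kcal/mol at ωB97M-V/def2-TZVP: a shift of -8.6 kcal/mol; so the reaction energy changes sign with the level. For this class (89 counted steps), the shift has its median at -7.8 kcal/mol; -9.2 kcal/mol to -6.7 kcal/mol holds eight of ten; this step is among those counted and lies inside that span. For a further step of this class, its reaction energy at B3LYP-D3(BJ)/def2-SVP less 7.8 kcal/mol stands for the one at ωB97M-V/def2-TZVP; 1.4 kcal/mol is the margin, as far as that span reaches from the median; it is the shift's spread that the margin measures: how near either level comes to the true value is another matter. For this step the rule yields 7.6 kcal/mol less 7.8 kcal/mol, that is -0.2 kcal/mol; at ωB97M-V/def2-TZVP the calculation gives -1.0 kcal/mol, a gap of 0.8 kcal/mol, inside the margin.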